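`[H]/N=[C:4](\[N:7]=[C:1](\N)O)[NH:3]N`

Four atoms matter here, and at the saddle point they close a ring of four: C1, N7, C4, N3. I start from that ring and read the rest off the structures.

The reactant is `[H]/N=[C:4](\[N:7]=[C:1](\N)O)[NH:3]N`. N7 sits between two carbons. It is singly bonded to C4 and doubly bonded to C1. C4 also carries an imine nitrogen and N3, and N3 bears the terminal amino group of the hydrazine unit. C1 carries an amino group and a hydroxyl group.

The product is `N=[C:4]=[N:7][C@:1](N)(O)[NH:3]N`. N3 now hangs on C1. So the hydrazine unit has moved from one carbon to the other, across N7. I commit to the bond list. N3-C1 forms. N3-C4 breaks. C1-N7 drops to a single bond. C4-N7 rises to a double bond. C4 ends with two double bonds to nitrogen, one on each side. C1 ends with four single bonds: to N7, to N3, to the amino nitrogen and to the hydroxyl oxygen.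

That is the step. One bond made, one bond lost, two bonds of the ring changing order between them. The saddle point and the two minima were optimised at B3LYP-D3(BJ)/def2-SVP; every other level here is a single point on those structures.

Now the questions. How high is the barrier at the level that found the geometries? What does each other level give for it? How large is each shift?

I need a convention before any energy: unless something else is named, an energy here is an electronic energy at B3LYP-D3(BJ)/def2-SVP in the gas phase, and a barrier is counted from the minimum at the reactant end of the path.

I take the geometry's own level as my reference, where the calculation finds a 49.4 kcal/mol barrier in electronic energy above the minimum at the reactant end of the path at B3LYP-D3(BJ)/def2-SVP in the gas phase. The product end comes with a reaction energy of 26.5 kcal/mol in electronic energy between the minima at the two ends of the path at B3LYP-D3(BJ)/def2-SVP in the gas phase.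

Next I take away the dispersion term and keep the basis set. The single points yield a 50.3 kcal/mol barrier in electronic energy above the minimum at the reactant end of the path at B3LYP/def2-SVP//B3LYP-D3(BJ)/def2-SVP in the gas phase. For the shift, set against B3LYP-D3(BJ)/def2-SVP, B3LYP/def2-SVP//B3LYP-D3(BJ)/def2-SVP moves the barrier, counted from the minimum at the reactant end of the path, by 0.9 kcal/mol, which counts as about the same, both in electronic energy in the gas phase. The two ends are separated by a reaction energy of 26.5 kcal/mol in electronic energy between the minima at the two ends of the path at B3LYP/def2-SVP//B3LYP-D3(BJ)/def2-SVP in the gas phase.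

Now another level, with another basis set. Here I read a 45.3 kcal/mol barrier in electronic energy above the minimum at the reactant end of the path at M06-2X/def2-TZVP//B3LYP-D3(BJ)/def2-SVP in the gas phase. Set against B3LYP-D3(BJ)/def2-SVP, M06-2X/def2-TZVP//B3LYP-D3(BJ)/def2-SVP lowers the barrier, counted from the minimum at the reactant end of the path, by 4.1 kcal/mol, both in electronic energy in the gas phase. Alongside it stands a reaction energy of 21.0 kcal/mol in electronic energy between the minima at the two ends of the path at M06-2X/def2-TZVP//B3LYP-D3(BJ)/def2-SVP in the gas phase.

One level is left. It returns a 43.8 kcal/mol barrier in electronic energy above the minimum at the reactant end of the path at ωB97M-V/def2-TZVP//B3LYP-D3(BJ)/def2-SVP in the gas phase. For the two minima it has a reaction energy of 20.9 kcal/mol in electronic energy between the minima at the two ends of the path at ωB97M-V/def2-TZVP//B3LYP-D3(BJ)/def2-SVP in the gas phase. As for the shift, set against B3LYP-D3(BJ)/def2-SVP, ωB97M-V/def2-TZVP//B3LYP-D3(BJ)/def2-SVP lowers the barrier, counted from the minimum at the reactant end of the path, by 5.6 kcal/mol, both in electronic energy in the gas phase.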